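Two bonds have to be made in `N#CC[N:2]=[N+:8]=[N-:9].CO[CH:7]=[CH2:6]>>CO[C@@H:7]1[N:2](CC#N)[N:8]=[N:9][CH2:6]1`: N2-C7 and N9-C6. Nothing is broken outright as drawn: N2-N8 drops to a single bond, and C7-C6 drops to a single bond. As drawn, from left to right, this step is a 1,3-dipolar cycloaddition of an azide to an alkene. The azide is a chain of three nitrogen atoms, N2, N8 and N9, drawn with a formal positive charge on N8 and a formal negative charge on N9. N2 carries a cyanomethyl group: a methylene carbon links it to the cyano group. The alkene is a unit of two carbon atoms, C7 and C6, joined by a double bond. C7 carries one hydrogen and a methoxy group, attached through its oxygen; C6 is a methylene end with two hydrogens. The drawn connections pair the ends of the two molecules in one way. N2, the nitrogen with the cyanomethyl group, meets C7, the carbon with the methoxy group, and N9, the unsubstituted end of the azide, meets the methylene carbon C6. N8 takes part in neither new bond. N8-N9 is drawn as a double bond in both the azide and the product, so the drawing shows no change there. The product is a neutral triazoline, a five-membered ring closed by the new bonds N2-C7 and N9-C6, and it carries no formal charges. N2 now bears three single bonds, to N8, C7 and the cyanomethyl group. C7 is a new stereocentre, bearing hydrogen, the methoxy group, N2 and C6, with one configuration drawn. Electronic energies in the gas phase, barriers from the separated molecules; both levels on geometries from B3LYP-D3(BJ)/def2-SVP. At M06-2X/def2-TZVP this step's barrier is 19.8 kcal/mol, at ωB97M-V/def2-TZVP 17.4 kcal/mol: a move by -2.4 kcal/mol. The 443 steps of its class computed alike show -2.4 kcal/mol in the median for that change, eight of ten between -2.7 kcal/mol and -1.9 kcal/mol: this step lies inside that span. In eight of ten or more of these steps the class's median, added to the barrier at M06-2X/def2-TZVP, gave the barrier at ωB97M-V/def2-TZVP to within 0.5 kcal/mol: on a next step of the class computed alike allow for that much. For this step too the sum came within the allowance: 17.4 kcal/mol, 0.0 kcal/mol from its barrier at ωB97M-V/def2-TZVP.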